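In `Br[C:4]1=[CH:2][C@H:8]2CC[C@@H:6]1[C:7]2=[O:1]` a carbonyl carbon, C7, bridges two ring carbons, C8 and C6, and carries the oxygen O1. C6 is bonded to C4, which bears the bromine and is doubly bonded to C2. C2 in turn is bonded to C8. A chain of two methylene groups joins C8 and C6 on the other side.

What has to happen for the bridge to leave? The bonds C8-C7 and C6-C7 break, C7-O1 rises to a triple bond, and C7 departs with O1 as `[C-]#[O+]`. In the ring that stays, C8-C2 rises to a double bond, C4-C6 rises to a double bond, and C2-C4 drops to a single bond. What remains is `Br[C:4]1=[CH:6]CC[CH:8]=[CH:2]1`, a six-membered ring with the bromine still on C4.

How high is the saddle point of this step, and does the answer depend on the kind of energy in which it is quoted? A convention comes first: unless something else is named, an energy here is an electronic energy at ωB97M-V/def2-TZVP on geometries from B3LYP-D3(BJ)/def2-SVP in the gas phase, and a barrier is counted from the reactant at its lowest located minimum.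

In that convention the climb comes out as a barrier of 36.7 kcal/mol in electronic energy above the reactant at its lowest located minimum at ωB97M-V/def2-TZVP//B3LYP-D3(BJ)/def2-SVP in the gas phase.

What does the vibrational ground state add to this? According to the frequencies, going from electronic energy to electronic energy with zero-point energy at B3LYP-D3(BJ)/def2-SVP in the gas phase lowers the barrier, counted from the reactant at its lowest located minimum, by 2.5 kcal/mol. The computed result is a barrier of 34.2 kcal/mol in electronic energy with zero-point energy above the reactant at its lowest located minimum at ωB97M-V/def2-TZVP//B3LYP-D3(BJ)/def2-SVP in the gas phase.

What does the thermal content do? The next quantity is a barrier of 34.7 kcal/mol in enthalpy above the reactant at its lowest located minimum at ωB97M-V/def2-TZVP//B3LYP-D3(BJ)/def2-SVP in the gas phase.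

The free energy of activation is the difference in free energy between the saddle point and the chosen starting point, and it is the quantity that enters a rate constant in transition state theory. Here the calculation finds a barrier of 33.6 kcal/mol in free energy (harmonic, 1 atm) above the reactant at its lowest located minimum at ωB97M-V/def2-TZVP//B3LYP-D3(BJ)/def2-SVP in the gas phase.

Does the handling of the softest vibrations matter for this number? With the other treatment the step has a barrier of 33.7 kcal/mol in free energy (low modes after Grimme, 1 atm) above the reactant at its lowest located minimum at ωB97M-V/def2-TZVP//B3LYP-D3(BJ)/def2-SVP in the gas phase.

Does the standard state matter when a single molecule is the starting point? At the other standard state the harmonic value is a barrier of 33.6 kcal/mol in free energy (harmonic, 1 M) above the reactant at its lowest located minimum at ωB97M-V/def2-TZVP//B3LYP-D3(BJ)/def2-SVP in the gas phase.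

One question is left: from where is the count taken? The path from the saddle point back toward the reactant ends in a minimum of its own, and from there the step has a barrier of 36.7 kcal/mol in electronic energy above the minimum at the reactant end of the path at ωB97M-V/def2-TZVP//B3LYP-D3(BJ)/def2-SVP in the gas phase.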